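Read from the left side of `CN(O[CH:2](C)[OH:4])[CH:9]=[O:3]>>CN(O[C:2](C)=[O:4])[CH2:9][OH:3]`, carbon C2 carries a methyl group, the hydrogen H2, the hydroxyl group made of O4 and H4, and an oxygen that joins it to a nitrogen. That nitrogen also bears a methyl group and the formyl carbon C9, which holds its own hydrogen and is double-bonded to O3.

The steps classed with this one are steps that start from one molecule, taken from two public data sets and computed anew; they share one pattern of bonds with it: a carbon-hydrogen bond forms, a hydrogen-oxygen bond forms, a carbon-hydrogen bond breaks, a hydrogen-oxygen bond breaks, a carbon-oxygen single bond becomes a double bond and a carbon-oxygen double bond becomes a single bond. The sorting looks at the changing bonds and at which of them share an atom, at nothing beyond in the molecule; the members hold up to 10 non-hydrogen atoms.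

Where do the two hydrogens end up? Hydrogen H2 changes from one carbon to the other: C2-H2 breaks and C9-H2 forms. Hydrogen H4 changes from one oxygen to the other: O4-H4 breaks and O3-H4 forms.

What becomes of the two carbon-oxygen bonds? C2-O4 rises to a double bond, and C9-O3 drops to a single bond.

What shape do the reacting atoms take at the saddle point? There they form a ring of six atoms: C2, H2, C9, O3, H4 and O4.

What is new in the product `C[C:2](=[O:4])ON(C)[CH2:9][OH:3]`? C2 is now the carbonyl carbon of an ester group, with O4 as its carbonyl oxygen. C9 now bears two hydrogens and the hydroxyl group made of O3 and the former H4.

The two barriers are taken from the minimum at the reactant end of the path; one level serves throughout, B3LYP-D3(BJ)/def2-SVP, for geometries and harmonic frequencies too; free energies are for an ideal gas at 1 atm, 298.15 K; in this class one molecule passes through the saddle point. From electronic to Gibbs free energy a barrier adds three changes: zero-point energy, thermal enthalpy, and entropy times minus the temperature. This step's barrier is 52.7 kcal/mol in electronic energy and 49.0 kcal/mol in free energy: a correction of -3.7 kcal/mol. 76 steps of the class are counted: their median correction is -3.2 kcal/mol, and four of five run from -4.3 kcal/mol to -2.5 kcal/mol; this step's correction lies inside that range. With only the electronic barrier of a further step in hand: take off 3.2 kcal/mol, keep 1.1 kcal/mol as margin; at least four of five counted steps lay inside. Here: 52.7 kcal/mol less 3.2 kcal/mol leaves 49.5 kcal/mol, against 49.0 kcal/mol computed: 0.5 kcal/mol apart, inside the margin.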